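What do the drawn structures say before any energy is asked for? The diene `[CH2:3]=[CH:5]/[CH:7]=[CH:4]/Cl` carries a chlorine on C4, while its other end, C3, is a plain methylene end. In the quinone `O=C1[CH:9]=[CH:8]C(=O)C(Br)=C1` the reacting atoms C8 and C9 each bear one hydrogen and each stand next to a carbonyl group. The bromine sits on the other double bond of that ring. C3-C8 forms and C4-C9 forms. C3-C5, C7-C4 and C8-C9 each drop to a single bond, and C5-C7 rises to a double bond. The reacting atoms form a ring of six atoms at the saddle point, on the endo path.

How high would one place the climb from the structures alone? The forecaster reasoned that two carbonyl groups beside the reacting double bond, helped by the distant bromine, should make the quinone a very reactive partner. It thought the chlorine would leave the diene about neutral in reactivity and would add something to the cost of bonding at C4. For the reaction energy, the forecaster expected a clear release from trading two pi bonds for two sigma bonds. It reasoned that lost delocalisation in the quinone and the fused bicycle would temper that release.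

What must be fixed before a number means anything? The convention: energies are given in electronic energy at ωB97M-V/def2-TZVP//B3LYP-D3(BJ)/def2-SVP in the gas phase, unless something else is named, and a barrier is counted from the separated molecules. The saddle point then shows a barrier in electronic energy above the separated molecules at ωB97M-V/def2-TZVP//B3LYP-D3(BJ)/def2-SVP in the gas phase that comes to 13.5 kcal/mol. On that height, the blind forecast of 16.0 kcal/mol for the barrier in electronic energy above the separated molecules at ωB97M-V/def2-TZVP//B3LYP-D3(BJ)/def2-SVP in the gas phase was 2.5 kcal/mol too high. The product side comes with a reaction energy of -44.2 kcal/mol in electronic energy between the separate, relaxed molecules of the two sides at ωB97M-V/def2-TZVP//B3LYP-D3(BJ)/def2-SVP in the gas phase. The blind forecast of -25.0 kcal/mol for the reaction energy in electronic energy between the separate, relaxed molecules of the two sides at ωB97M-V/def2-TZVP//B3LYP-D3(BJ)/def2-SVP in the gas phase was 19.2 kcal/mol too high.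

Is that bare number the only one the same saddle point can bear? Vibrations come next: going from electronic energy to electronic energy with zero-point energy at B3LYP-D3(BJ)/def2-SVP in the gas phase raises the barrier, counted from the separated molecules, by 1.8 kcal/mol. With thermal terms, going from electronic energy to enthalpy at B3LYP-D3(BJ)/def2-SVP in the gas phase moves the barrier, counted from the separated molecules, by 0.9 kcal/mol, which counts as about the same. What does the free energy do? Here going from electronic energy to free energy (harmonic, 1 atm) at B3LYP-D3(BJ)/def2-SVP in the gas phase raises the barrier, counted from the separated molecules, by 15.8 kcal/mol, and the result is a barrier in free energy (harmonic, 1 atm) above the separated molecules at ωB97M-V/def2-TZVP//B3LYP-D3(BJ)/def2-SVP in the gas phase that comes to 29.3 kcal/mol. How are the softest vibrations handled? Treated the other way, the calculation has a barrier in free energy (low modes after Grimme, 1 atm) above the separated molecules at ωB97M-V/def2-TZVP//B3LYP-D3(BJ)/def2-SVP in the gas phase that comes to 30.0 kcal/mol. Which concentration is meant remains to be asked. The standard state of a free energy for dissolved species is a fixed reference concentration of one mole per litre for every species, in place of a reference gas pressure. Quoted on that basis, the same saddle point has a barrier in free energy (low modes after Grimme, 1 M) above the separated molecules at ωB97M-V/def2-TZVP//B3LYP-D3(BJ)/def2-SVP in the gas phase that comes to 28.1 kcal/mol.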